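Student: Can you take me through this reaction bond by bond, `O=c1o[cH:2][cH:7][cH:1][cH:9]1.C/[CH:6]=[CH:4]/C=O>>C[C@H:6]1[C@H:2]2OC(=O)[C@H:9]([CH:1]=[CH:7]2)[C@@H:4]1C=O`, from the two molecules on the left to the one on the right?

Tutor: Gladly. Begin with the bonds that have to be made: C9-C4 forms and C2-C6 forms, and these two new bonds join the partners. Nothing in the drawing breaks outright; the other bonds that matter change their order. Take the ring `O=c1o[cH:2][cH:7][cH:1][cH:9]1`. C2 is bonded to the ring oxygen, C9 is bonded to the carbonyl carbon, and C7 and C1 lie between them, so the new bonds go to the two ends of the chain C2, C7, C1, C9. Now take the partner `C/[CH:6]=[CH:4]/C=O`. C6 carries the methyl group, C4 carries the aldehyde group, and the drawn double bond lies between them. Each new bond therefore joins one ring carbon to one carbon of the open chain. In the product C4-C6 drops to a single bond. C7-C2 and C9-C1 drop to single bonds as well, and C1-C7 rises to a double bond. C2 stays bonded to the ring oxygen, and C9 stays bonded to the carbonyl carbon.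

As drawn, from left to right, this step is a Diels-Alder reaction of a 2-pyrone with an alkene.

Two conventions come with the numbers. Here energies are given in electronic energy at B3LYP-D3(BJ)/def2-SVP in the gas phase and a barrier is counted from the complex of the two partners, unless something else is named. Also, bond orders are Wiberg bond orders in the IAO basis.

Now place yourself on the path and look at the atom pairs C9-C4 and C2-C6. 3% into the stretch of the path in which the bonds change, the electronic energy at B3LYP-D3(BJ)/def2-SVP in the gas phase stands at 8.9 kcal/mol above the complex of the two partners; C9-C4 is 2.79 Å long (bond order 0.04), C2-C6 is 2.55 Å long (0.08).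

Where does the transition state lie? The transition state lies at 42% of the stretch of the path in which the bonds change. Judged by how far the bond changes have come, the transition state is early. Its shape is s-cis: the non-reacting carbonyl group on C4 has its oxygen on the same side of its bond to C4 as the double bond C4-C6.

How high does the path go there? The calculation gives a barrier of 21.7 kcal/mol at B3LYP-D3(BJ)/def2-SVP in the gas phase, in electronic energy, above the complex of the two partners. Beside it stands a barrier of 23.9 kcal/mol at ωB97M-V/def2-TZVP//B3LYP-D3(BJ)/def2-SVP in the gas phase, in electronic energy, above the complex of the two partners.

Do C9-C4 and C2-C6 change together or one after the other? Along the path C2-C6 changes before C9-C4. On the same scale, C2-C6 has made half of its change by 42% of the stretch of the path in which the bonds change, and C9-C4 has made half of its change by 60% of that stretch. The path runs in one stage.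

Return to the atoms C9, C4, C2 and C6 at one further point of the stretch. 49% into the stretch of the path in which the bonds change, the electronic energy at B3LYP-D3(BJ)/def2-SVP in the gas phase stands at 20.6 kcal/mol above the complex of the two partners; C9-C4 is 2.39 Å long (bond order 0.35), C2-C6 is 1.89 Å long (0.62). At 49% of that stretch the path is not yet at its end: the energy there lies 34.6 kcal/mol above the minimum at the product end of the path. The step comes out with a reaction energy of -14.0 kcal/mol at B3LYP-D3(BJ)/def2-SVP in the gas phase, in electronic energy, between the minima at the two ends of the path. With the geometries unchanged, a better level, ωB97M-V/def2-TZVP, gives this step a reaction energy of -21.7 kcal/mol.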